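The question is this: when `C=CC(=O)C(C)C` and `C1=CC1` combine, how high are the endo and exo barriers, how far apart do they lie, and what distinguishes the two transition states?

In `CC(C)[C:2]([CH:5]=[CH2:3])=[O:1]` the carbonyl carbon C2 carries the oxygen O1 and an isopropyl group, and it is joined through C5 to the terminal methylene carbon C3. In `C1[CH:9]=[CH:4]1` the ring carbons C4 and C9 share the double bond, each holds one hydrogen, and the third atom of the ring is a methylene group. Two new bonds are needed: C3-C9 forms and O1-C4 forms. C9-C4 drops to a single bond, C2-O1 drops to a single bond and C3-C5 drops to a single bond, while C5-C2 rises to a double bond. The new ring holds six atoms, O1, C2, C5, C3, C9 and C4, and it is fused to the three-membered ring. The endo path and the exo path make these same bonds and end in the same structure, `CC(C)C1=CC[C@H]2C[C@H]2O1`; they are told apart by those two names.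

The forecaster reasoned that the ring methylene would lie near the diene framework in the endo arrangement. It reasoned that the contacts of those hydrogens with the framework would be mildly attractive. The forecaster thought that extra orbital overlap with the carbonyl system would add only a little on the endo side. The forecaster argued that the open-chain diene unit would lack the enclosing walls of a cyclic diene. The isopropyl group on C2 should discriminate little between the two arrangements. The forecaster expected that the endo path would have the lower barrier, and that the gap would be small.

Unless something else is named, an energy here is an electronic energy at ωB97M-V/def2-TZVP on geometries from B3LYP-D3(BJ)/def2-SVP in the gas phase, and a barrier is counted from the separated molecules. On the order of the two barriers, the blind forecast that the endo path would have the lower barrier holds: the barrier in electronic energy above the separated molecules at ωB97M-V/def2-TZVP//B3LYP-D3(BJ)/def2-SVP in the gas phase on the endo path, 11.4 kcal/mol, is lower than that on the exo path, 16.6 kcal/mol. The blind forecast of 1.5 kcal/mol for the gap by which the endo path would lie below the other, both barriers taken in electronic energy above the separated molecules at ωB97M-V/def2-TZVP//B3LYP-D3(BJ)/def2-SVP in the gas phase, came out 3.7 kcal/mol too small. In the calculation, the endo path is favoured over the exo path, of the paths computed, and the barrier in electronic energy above the separated molecules at ωB97M-V/def2-TZVP//B3LYP-D3(BJ)/def2-SVP in the gas phase of the exo path lies 5.2 kcal/mol above that of the endo path.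

The next question concerns the shape of the two transition states. Bond orders are Wiberg bond orders in the IAO basis, at B3LYP-D3(BJ)/def2-SVP. On both paths the reacting atoms form a ring of six atoms at the transition state. The optimised endo structure has 2.14 Å for C3-C9 and 2.27 Å for O1-C4 at the endo transition state, and the exo structure has 2.16 Å for C3-C9 and 2.24 Å for O1-C4 at the exo transition state. Placing the two structures next to each other, the two paths are about the same in the C3-C9 distance and the mean share of their change in bond order that the two forming bonds have made, all at the transition state. As for position on the path, the transition state is early in both paths. Between the two new bonds of the endo structure, C3-C9 is further along than O1-C4 at the endo transition state. A figure that differs between the two paths is the synchronicity: the synchronicity at the endo transition state, 0.73, is smaller than that at the exo transition state, 0.80.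

Two comparisons remain. From the separated molecules through to the product, the reaction energy in electronic energy between the separate, relaxed molecules of the two sides at ωB97M-V/def2-TZVP//B3LYP-D3(BJ)/def2-SVP in the gas phase on the endo path, -54.8 kcal/mol, and that on the exo path, -54.8 kcal/mol, are about the same. A final pair of barriers completes the answer: the barrier in electronic energy above the separated molecules at B3LYP-D3(BJ)/def2-SVP in the gas phase on the exo path, 10.2 kcal/mol, is higher than that on the endo path, 5.3 kcal/mol.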